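`C[N+:5](=[CH2:2])[N-:1]C(=O)C(F)(F)F.C/[CH:3]=[CH:9]/C`

On the left of the drawn step stand two molecules. In the first, N5 carries a methyl group, bears the formal positive charge and is joined by a double bond to C2, a methylene end; its neighbour N1 bears the formal negative charge and the trifluoroacetyl group. In the second, C3 and C9 share a double bond, each carries one methyl group, and the two methyl groups are drawn trans across that bond. The whole step reads `C[N+:5](=[CH2:2])[N-:1]C(=O)C(F)(F)F.C/[CH:3]=[CH:9]/C>>C[N:5]1[CH2:2][C@H:3](C)[C@@H:9](C)[N:1]1C(=O)C(F)(F)F`.

As drawn, from left to right, this step is a 1,3-dipolar cycloaddition of an azomethine imine to an alkene.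

Reading across the arrow, C2-C3 forms and N1-C9 forms, and these two new bonds close a five-membered ring of N1, N5, C2, C3 and C9. C2-N5 drops to a single bond, and C3-C9 drops to a single bond.

The saddle point and the minima on both sides were optimised at B3LYP-D3(BJ)/def2-SVP; two further levels enter as single points on those structures. What remains open can be put as questions. How high is the barrier at the level of the optimisation? What does each of the two further levels give for this same saddle point? And how far does each of their numbers lie from the first?

What follows is electronic energy at B3LYP-D3(BJ)/def2-SVP in the gas phase, with each barrier counted from the separated molecules, wherever nothing else is named. The optimisation itself assigns the saddle point a 5.0 kcal/mol barrier above the separated molecules, in electronic energy at B3LYP-D3(BJ)/def2-SVP in the gas phase. The first of the single points gives a 10.4 kcal/mol barrier above the separated molecules, in electronic energy at B3LYP-D3(BJ)/def2-TZVP//B3LYP-D3(BJ)/def2-SVP in the gas phase. The second gives an 8.1 kcal/mol barrier above the separated molecules, in electronic energy at PBE0-D3(BJ)/def2-TZVP//B3LYP-D3(BJ)/def2-SVP in the gas phase.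

Now the two ends of the step. On the optimised structures the calculation assigns the step a -46.3 kcal/mol reaction energy between the separate, relaxed molecules of the two sides, in electronic energy at B3LYP-D3(BJ)/def2-SVP in the gas phase. The first single point gives a -37.3 kcal/mol reaction energy between the separate, relaxed molecules of the two sides, in electronic energy at B3LYP-D3(BJ)/def2-TZVP//B3LYP-D3(BJ)/def2-SVP in the gas phase. The second gives a -47.5 kcal/mol reaction energy between the separate, relaxed molecules of the two sides, in electronic energy at PBE0-D3(BJ)/def2-TZVP//B3LYP-D3(BJ)/def2-SVP in the gas phase.

That leaves the distance between the barriers, taken in the same order of levels. For the first single point, set against B3LYP-D3(BJ)/def2-SVP, B3LYP-D3(BJ)/def2-TZVP//B3LYP-D3(BJ)/def2-SVP raises the barrier, counted from the separated molecules, by 5.4 kcal/mol; both barriers are in electronic energy in the gas phase. For the second, set against B3LYP-D3(BJ)/def2-SVP, PBE0-D3(BJ)/def2-TZVP//B3LYP-D3(BJ)/def2-SVP raises the barrier, counted from the separated molecules, by 3.1 kcal/mol; both barriers are in electronic energy in the gas phase.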